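The bonds to be made and broken are named by the atom labels of the reaction as drawn: `[BH3-:3][NH3+:1].C[C:5](C)=[N:2]c1ccco1>>[BH2:3][NH2:1].C[CH:5](C)[NH:2]c1ccco1`. The step drawn here, read from left to right, is a transfer of two hydrogens from an amine borane to an imine.

The amine borane is `[BH3-:3][NH3+:1]`, one boron and one nitrogen joined by a single bond, with a formal minus charge on B3 and a formal plus charge on N1. B3 carries three hydrogens, H3 among them, and N1 carries three, H1 among them. The imine is `C[C:5](C)=[N:2]c1ccco1`: C5 bears two methyl groups and is double-bonded to N2, and N2 bears a furan ring through the ring carbon next to the ring oxygen. Two bonds break: H1-N1 at the nitrogen of the amine borane and B3-H3 at its boron. Two bonds form: H1-N2 puts H1 on the imine nitrogen, and H3-C5 puts H3 on the imine carbon. C5-N2 drops to a single bond. The products are the amine `CC(C)Nc1ccco1` and `[BH2:3][NH2:1]`, which has two hydrogens on each of B3 and N1, both atoms formally uncharged.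

Electronic energies in the gas phase, barriers from the separated molecules; both levels on geometries from B3LYP-D3(BJ)/def2-SVP. Between B3LYP/def2-SVP and B3LYP-D3(BJ)/def2-SVP this step's barrier moves by -7.2 kcal/mol: from 12.5 kcal/mol to 5.3 kcal/mol. Of its class 73 steps are computed alike: for them that move has a median of -7.4 kcal/mol, and eight of ten lie between -8.2 kcal/mol and -6.1 kcal/mol: this step lies inside that span. For a next step of this class computed alike, add the class's median to its barrier at B3LYP/def2-SVP and allow 1.3 kcal/mol either way for the barrier at B3LYP-D3(BJ)/def2-SVP: eight of ten or more of the counted steps lay inside. Taken as it is, this step's barrier at B3LYP/def2-SVP misses the one at B3LYP-D3(BJ)/def2-SVP by 7.2 kcal/mol; adding the median gives 5.1 kcal/mol and leaves 0.2 kcal/mol: within the allowance. The 73 steps counted do not include this step.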